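The ring of atoms in which the bonds change has five members, and the drawing holds them all: `[N-:5]=[N+:6]=[O:8].C1CC([CH:9]=[CH2:1])C1>>C1CC([C@@H:9]2[O:8][N:6]=[N:5][CH2:1]2)C1`. Nitrous oxide supplies three of them in a row: N5 at one end with a negative formal charge, N6 in the middle with a positive one, and O8 at the other end. The other molecule is vinylcyclobutane, an alkene, and it supplies the remaining two. C9 carries one hydrogen and a cyclobutyl group; C1 is the bare methylene end, with two hydrogens. In the same step, O8-C9 forms between the oxygen end of nitrous oxide and the substituted alkene carbon, and N5-C1 forms between the nitrogen end and the methylene end. O8-N6 drops to a single bond, and C9-C1, the alkene double bond, drops to a single bond. The product holds a new five-membered ring with a double bond drawn between N5 and N6, and C9 is now a stereocentre. A card (a summary in numbers, counted over reactions of one class) of this reaction's class rests on 32 reactions that we have computed ourselves; each is, as drawn, a 1,3-dipolar cycloaddition of nitrous oxide to an alkene; these reactions all pair nitrous oxide with N-allylmaleimide, or a monosubstituted or 1,1-disubstituted alkene; for each the path counted is the one that bonds the substituted carbon of the alkene to the oxygen end of the dipole. A barrier counts from the separated molecules; all energies are electronic, at ωB97M-V/def2-TZVP//B3LYP-D3(BJ)/def2-SVP in the gas phase. The card's median barrier is 27.8 kcal/mol, and eight of ten of its barriers lie between 27.0 kcal/mol and 28.4 kcal/mol. The card's test on itself: each member is left out in turn and given the median of the others; the mean absolute error is 0.6 kcal/mol, and 97% of the estimates lie within two kcal/mol. The estimate for this reaction is 27.8 kcal/mol: the median of the members beside it. This reaction's own calculation finds a barrier of 27.0 kcal/mol. Of the card's barriers eight in ten fill a range, and this one lies at its lower edge, within 0.1 kcal/mol of that end. The estimate missed by 0.8 kcal/mol, too high; that is larger than the card's mean error of 0.6 kcal/mol. At the saddle point, eight of ten of the card's reactions show O8-C9 at 2.11 Å to 2.23 Å; estimate 2.13 Å, calculation 2.12 Å; eight of ten of the card's reactions show N5-C1 at 1.91 Å to 2.01 Å; estimate 1.97 Å, calculation 2.00 Å.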